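Which bonds have to be made and broken in `[CH:4]#[N+:6][CH2-:9].C/[CH:3]=[N:5]/c1ccc([N+](=O)[O-])cc1>>C[C@@H:3]1[CH:4]=[N:6][CH2:9][N:5]1c1ccc([N+](=O)[O-])cc1`?

As drawn, from left to right, this step is a 1,3-dipolar cycloaddition of a nitrile ylide to an imine.

Two bonds form, C4-C3 and C9-N5, and no pair of bonded atoms comes apart. C3-N5 drops to a single bond. The triple bond drawn between C4 and N6 appears on the product side as a double bond.

The first reactant, the nitrile ylide, is a chain of three heavy atoms. C4 is its end carbon, with one hydrogen and the triple bond to N6. N6 is the middle atom and carries the formal positive charge. C9 is the other end, a methylene carbon with two hydrogens and the formal negative charge.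

The second reactant is the imine. C3 carries a methyl group and one hydrogen beside its double bond to N5, and N5 carries a benzene ring with a nitro group in the para position. The methyl group and the benzene ring are drawn on opposite sides of that double bond.

The product is one molecule with a five-membered ring, running C3, C4, N6, C9, N5. The formal charges on N6 and C9 are gone there. C3 is now a stereocentre, drawn with one configuration, and holds the methyl group, one hydrogen, C4 and N5. N5 is bonded to C3, C9 and the benzene ring.

By reaction energy is meant the difference between the separate, relaxed molecules of the two sides; one set of geometries, optimised at B3LYP-D3(BJ)/def2-SVP, serves both levels; all energies are electronic energies in the gas phase.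

For this step the calculation gives a reaction energy of -59.1 kcal/mol at B3LYP/def2-SVP and of -66.4 kcal/mol at B3LYP-D3(BJ)/def2-SVP: the reaction energy shifts by -7.3 kcal/mol.

Among the 45 steps counted for this class, shifts run from -8.8 kcal/mol to -5.6 kcal/mol in eight cases of ten, with a median of -6.8 kcal/mol; this step is among those counted and lies inside that span.

With a further step of this class in hand, its reaction energy at B3LYP/def2-SVP less 6.8 kcal/mol stands for the one at B3LYP-D3(BJ)/def2-SVP, with a margin of 2.0 kcal/mol, as far as that span reaches from the median; the margin is on the shift between the two levels alone, not on how accurate either level is.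

This step by the rule: -59.1 kcal/mol less 6.8 kcal/mol comes to -65.9 kcal/mol; the value computed at B3LYP-D3(BJ)/def2-SVP is -66.4 kcal/mol, 0.5 kcal/mol away, inside the margin.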